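Let us put the step on the board: `CS(=O)(=O)[N:6]=[N+:2]=[N-:7].CC(=O)N[C:9](C)=[CH2:1]>>CC(=O)N[C@:9]1(C)[N:7]=[N:2][N:6](S(C)(=O)=O)[CH2:1]1`. Start with the left-hand partner. N6 carries the methanesulfonyl group, N2 is the central nitrogen of the chain, and N7 is the terminal nitrogen, with no substituent on it. Now the right-hand partner. C9 bears a methyl group and the nitrogen of the acetamide group, while C1 is a bare methylene end joined to C9 by the double bond. As drawn, from left to right, this step is a 1,3-dipolar cycloaddition of an azide to an alkene. Reading across the arrow, N6-C1 forms and N7-C9 forms, so a ring of five atoms closes: C1, C9, N7, N2 and N6. As drawn, C1-C9 drops to a single bond, and N6-N2 drops to a single bond as well. In the drawn ring, C9 carries the methyl group and the acetamide nitrogen, and N6 still carries the methanesulfonyl group.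

So we have one saddle point between these two ends, and we want to quote its barrier. How high is it? When we say "the barrier", which number do we mean? How far does that number move if the structures stay and the method changes? And how far does it move if we surround those structures with a continuum?

We need a convention on the board: here the level is ωB97M-V/def2-TZVP//B3LYP-D3(BJ)/def2-SVP in the gas phase, energies are told in electronic energy and a barrier is measured from the complex of the two partners, save where something else is named. On that footing the calculation gives a barrier of 27.8 kcal/mol at ωB97M-V/def2-TZVP//B3LYP-D3(BJ)/def2-SVP in the gas phase, in electronic energy, above the complex of the two partners.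

Now we hold the structures fixed and change only the method. One set of structures, the saddle point and the minima on both sides as optimised at B3LYP-D3(BJ)/def2-SVP, gives a barrier in electronic energy above the complex of the two partners in the gas phase of 23.7 kcal/mol at B3LYP-D3(BJ)/def2-SVP, 24.9 kcal/mol at B3LYP/6-31G(d), 24.7 kcal/mol at B3LYP-D3(BJ)/def2-TZVP, 27.1 kcal/mol at ωB97X-D/def2-SVP and 27.8 kcal/mol at ωB97M-V/def2-TZVP. Each alternative can be read against the level on which the geometries were optimised, and we write two of those shifts down. From B3LYP-D3(BJ)/def2-SVP to B3LYP/6-31G(d)//B3LYP-D3(BJ)/def2-SVP the barrier, counted from the complex of the two partners, rises by 1.2 kcal/mol; both barriers are in electronic energy in the gas phase. Beside it stands a second entry: from B3LYP-D3(BJ)/def2-SVP to ωB97X-D/def2-SVP//B3LYP-D3(BJ)/def2-SVP the barrier, counted from the complex of the two partners, rises by 3.4 kcal/mol; both barriers are in electronic energy in the gas phase.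

Last comes the medium, and we have four cases to write one under the other. The barrier, counted from the complex of the two partners, moves by 0.3 kcal/mol on the way from the gas phase into a conductor-like polarizable continuum model of acetonitrile, at B3LYP-D3(BJ)/def2-SVP, in electronic energy: the two values count as about the same. Next, the barrier, counted from the complex of the two partners, falls by 1.1 kcal/mol on the way from the gas phase into the SMD (solvation model based on density) continuum model of acetonitrile, at B3LYP-D3(BJ)/def2-SVP, in electronic energy. Then, the barrier, counted from the complex of the two partners, moves by 0.2 kcal/mol on the way from the gas phase into a conductor-like polarizable continuum model of toluene, at B3LYP-D3(BJ)/def2-SVP, in electronic energy: the two values count as about the same. And finally, the barrier, counted from the complex of the two partners, falls by 1.2 kcal/mol on the way from the gas phase into the SMD (solvation model based on density) continuum model of toluene, at B3LYP-D3(BJ)/def2-SVP, in electronic energy.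

Where does the step lead, once the ring is closed? The path ends with a reaction energy of -18.0 kcal/mol at B3LYP-D3(BJ)/def2-SVP in the gas phase, in electronic energy, between the minima at the two ends of the path. The step delivers a reaction energy of -24.6 kcal/mol at ωB97M-V/def2-TZVP//B3LYP-D3(BJ)/def2-SVP in the gas phase, in electronic energy, between the minima at the two ends of the path.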